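`N#C[C:10]1=[C:9](c2ccc(Br)cc2)[O:4][C:7](=[O:8])[C:2]1=[O:5]>>N#C[C:10]([C:9](c1ccc(Br)cc1)=[O:4])=[C:2]=[O:5].[C-:7]#[O+:8]`

`N#C[C:10]1=[C:9](c2ccc([N+](=O)[O-])cc2)[O:4][C:7](=[O:8])[C:2]1=[O:5]>>N#C[C:10]([C:9](c1ccc([N+](=O)[O-])cc1)=[O:4])=[C:2]=[O:5].[C-:7]#[O+:8]`

The two reactions shown share their class: either one, taken from left to right as drawn, is a loss of carbon monoxide from a furan-2,3-dione to an alpha-oxoketene.

The 4-bromophenyl member and the 4-nitrophenyl member share one core and one set of bond changes. On the left-hand side of each stands a single molecule, a five-membered ring made of C10, C9, O4, C7 and C2. C10 carries the cyano group, and C2 carries O5 and C7 carries O8, each as a carbonyl oxygen. On the right-hand side of each stand two molecules: the open-chain alpha-oxoketene, and carbon monoxide, made up of C7 and O8. Two bonds break, O4-C7 and C7-C2, and with both gone the ring is open and C7 stands apart from the chain. No new pair of atoms is joined. O4-C9 rises to a double bond, which makes C9 a ketone carbon. C2-C10 rises to a double bond, C10-C9 drops to a single bond, and C7-O8 rises to a triple bond. The one group that differs is the aryl group on C9: a 4-bromophenyl group in one member, a 4-nitrophenyl group in the other. On both sides of each reaction it sits directly on C9, an atom whose bonds change. The bromine atom or the nitro group itself stands on the benzene ring carbon opposite the one bonded to C9.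

Neither the kind of energy nor the level changes: each number is an electronic reaction energy at B3LYP-D3(BJ)/def2-SVP; the four numbers rest on the structures optimised in the gas phase; for both members the reaction energy is taken between the separate, relaxed molecules of the two sides, right-hand side less left-hand side; lower means more negative or less positive, and a lower member is named only where the two differ by more than 1.0 kcal/mol. Taken in the gas phase, the reaction energy is 26.9 kcal/mol in the 4-bromophenyl member's case and 25.5 kcal/mol in the 4-nitrophenyl member's: a difference of 1.4 kcal/mol, and the 4-nitrophenyl member lies lower. In a conductor-like polarizable continuum model of toluene, 28.0 kcal/mol is computed as the reaction energy of the 4-bromophenyl member, 26.5 kcal/mol as that of the 4-nitrophenyl member; the difference comes to 1.5 kcal/mol, and the lower value belongs to the 4-nitrophenyl member. Run the 4-nitrophenyl member's reaction forwards and the 4-bromophenyl member's backwards, on paper: the energy of that exchange is the 4-nitrophenyl member's reaction energy less the 4-bromophenyl member's. Between the gas phase and the conductor-like model of toluene the shifts in reaction energy are +1.1 kcal/mol for the 4-bromophenyl member, +1.0 kcal/mol for the 4-nitrophenyl member; the difference reads -1.4 kcal/mol in the gas phase and -1.5 kcal/mol in the conductor-like model of toluene and so changes by 0.1 kcal/mol. In this class, where 341 pairs of 235 reactions are counted, a pair's difference changes by a median of 0.2 kcal/mol, against 0.9 kcal/mol for a reaction energy alone, both as sizes; in eight pairs out of ten the change is 0.5 kcal/mol or less; a lower member can be named in the gas phase in 196 pairs: in the conductor-like model of toluene the same member is lower in 190, the other in none, and the call is too close in 6; this pair was itself counted. If a further pair from the class is to be judged, the difference in the conductor-like model of toluene can be put equal to the one in the gas phase, a rule that is off by 0.5 kcal/mol or less eight times out of ten; the lower member stays the lower in 190 of 196 pairs that can be ranked; the 0.2 kcal/mol of a difference compares with 0.9 kcal/mol for a reaction energy on its own: at least double; the 0.5 kcal/mol reflects how the differences scatter, not how accurate the continuum model is. The rule, applied to this pair, misses by 0.1 kcal/mol, within the 0.5 kcal/mol allowed; the 4-nitrophenyl member stays the lower member, in the gas phase and in the conductor-like model of toluene.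

How often such an estimate holds was counted on some computed cases of the class; for further cases it may hold less often.

B3LYP-D3(BJ)/def2-SVP puts the gas-phase reaction energies too high: on the same geometries ωB97M-V/def2-TZVP gives +17.0 kcal/mol for the 4-bromophenyl member and +15.7 kcal/mol for the 4-nitrophenyl member.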